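`C[C-:1]=[N+:3]=[C:9](C)[C:7](O)=[CH2:4]`

One bond has to be made, C4-C1, the link between the methylene end C4 and the carbon C1 that carries the formal negative charge. No bond is broken outright. The open chain is `C[C-:1]=[N+:3]=[C:9](C)[C:7](O)=[CH2:4]`, and the ring that comes out of it is `C[C:1]1=[N:3][C:9](C)=[C:7](O)[CH2:4]1`.

What else changes in the drawing? C4-C7 drops to a single bond, C7-C9 rises to a double bond, and C9-N3 drops to a single bond. The hydroxyl group stays on C7, and the methyl groups stay on C1 and C9.

What ring is closed? The chain runs from C1 through N3, C9 and C7 to C4, so joining its two ends gives a ring of five atoms. The reacting atoms at the transition state form that same ring of five.

Three things are open. How high is the climb? Where on the path does the transition state lie? Do the four bonds change in one go or in separate stages?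

Before any number comes in, two conventions need saying. For the energies, barriers are counted from the minimum at the reactant end of the path; unless something else is named they are given in electronic energy, in the gas phase, at B3LYP-D3(BJ)/def2-SVP. For the bonds, the bond orders are of Wiberg's kind, in the IAO basis and the charges are IAO charges.

Where do the two chain ends stand at the start of the stretch? The thing to look at is the gap between C4 and C1 and the energy that goes with it. The calculation gives that at 1% of the stretch of the path in which the bonds change the electronic energy at B3LYP-D3(BJ)/def2-SVP in the gas phase is 7.1 kcal/mol above the minimum at the reactant end of the path, with C4-C1 at 2.81 Å (bond order 0.12).

How high is the top? The calculation gives a barrier of 10.5 kcal/mol in electronic energy above the minimum at the reactant end of the path at B3LYP-D3(BJ)/def2-SVP in the gas phase. With the energy taken again on the same geometries, it gives a barrier of 8.6 kcal/mol in electronic energy above the minimum at the reactant end of the path at ωB97M-V/def2-TZVP//B3LYP-D3(BJ)/def2-SVP in the gas phase.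

Where is that top? According to the calculation, the transition state comes at 31% of the stretch of the path in which the bonds change. There the gap between the chain ends is again the thing to watch: at 31% of the stretch of the path in which the bonds change the electronic energy at B3LYP-D3(BJ)/def2-SVP in the gas phase is 10.5 kcal/mol above the minimum at the reactant end of the path, with C4-C1 at 2.46 Å (bond order 0.29). As for its character, judged by how far the bond changes have come, the transition state is early.

How does the new bond go on from there? By the calculated bond orders, C4-C1 is half changed at 51% of the stretch of the path in which the bonds change.

Do the other three bonds wait for a stage of their own? The calculation finds that along the path the bonds change in one stage.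

What is left to see is the product end, where the ring of five atoms is closed and the methylene carbon C4 sits between C7 and C1. The quantities to look at are once again the separation of C4 and C1, its bond order and the energy. In the calculation, at 98% of the stretch of the path in which the bonds change the electronic energy at B3LYP-D3(BJ)/def2-SVP in the gas phase is -29.3 kcal/mol above the minimum at the reactant end of the path, with C4-C1 at 1.66 Å (bond order 0.95).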